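Let us put the step on the board and read what sits around the reacting atoms: `N#C[C:7](=[CH2:8])[CH-:1][N+:2]#[C:4]c1ccc(Br)cc1>>N#C[C:7]1=[CH:1][N:2]=[C:4](c2ccc(Br)cc2)[CH2:8]1`. C4 carries a bromophenyl ring and is joined to N2 by a triple bond. N2 bears the formal positive charge. Its neighbour C1 carries one hydrogen and the formal negative charge. C7 carries the cyano group and is double-bonded to C8, a methylene end with two hydrogens. The open chain on the left of the arrow thus runs from C8 through C7, C1 and N2 to C4, and we see the bromophenyl ring at one end of it.

The step drawn here, read from left to right, is a 1,5-electrocyclisation of a C-vinyl nitrile ylide.

On the right of the arrow we have a five-membered ring. One bond forms, C4-C8. In the same step C7-C8 drops to a single bond and C1-C7 rises to a double bond, while C4-N2, drawn triple on the left, is drawn double on the right.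

That leaves us with several questions for the board. How close have the two ends come at the transition state? How much of the new bond exists there? Where do the other bonds of the chain stand? Does charge move at the two ends as they meet? And how high is the climb, and where does the step end?

Bond orders are Wiberg bond orders in the IAO basis and charges are IAO charges, at B3LYP-D3(BJ)/def2-SVP.

We begin with the new bond. The optimised structure has a C4-C8 distance of 2.46 Å at the transition state, and the finished ring has a C4-C8 distance of 1.51 Å at the product end of the path. The forming bond appears as C4-C8 with a bond order of 0.32 at the transition state, and C4-C8 has made 24% of its change in bond order. This is an early transition state.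

Now we look along the rest of the chain, where we find C1-C7 with a bond order of 1.27 at the transition state, C7-C8 with a bond order of 1.50 and C4-N2 with a bond order of 1.87. Between the two formally charged atoms lies C1-N2 with a bond order of 1.42.

What about the charge at the two ends of the new bond? For C4 the calculation has a charge of -0.03 e on C4 at the reactant end of the path, and beside it a charge of 0.05 e on C4 at the transition state. For C8 we write down a charge of -0.28 e on C8 at the reactant end of the path, and beside it a charge of -0.31 e on C8 at the transition state.

Is anything hiding along the way between the two ends of the step? The path has a single stage.

Now we turn to the energies. Throughout, the setting, unless another is named: free energy (low modes after Grimme, 1 M), ωB97M-V/def2-TZVP//B3LYP-D3(BJ)/def2-SVP, the gas phase, with a barrier measured from the reactant at its lowest located minimum. For the height of the step we have a 9.2 kcal/mol barrier above the reactant at its lowest located minimum, in free energy (low modes after Grimme, 1 M) at ωB97M-V/def2-TZVP//B3LYP-D3(BJ)/def2-SVP in the gas phase. The step ends with a reaction energy of -50.1 kcal/mol between the reactant and the product, each at its lowest located minimum, in free energy (low modes after Grimme, 1 M) at ωB97M-V/def2-TZVP//B3LYP-D3(BJ)/def2-SVP in the gas phase.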